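I begin with the structures as drawn. `[CH2:5]=[N+:3]=[N-:7]` is a chain of three atoms: C5 with two hydrogens at one end, N3 in the middle with the formal plus charge, N7 at the other end with the formal minus charge. `CC(C)(C)[C:9]1=[CH:2]CCC1` is a five-membered carbon ring with one double bond, between C9 and C2. C9 carries the tert-butyl group and no hydrogen. C2 carries one hydrogen. The two ends of the double bond therefore carry different groups.

The chain offers two ends, C5 and N7. The double bond offers two carbons. That leaves two pairings, and I write them out.

In the pairing with N7 on C9, the drawing is `[CH2:5]=[N+:3]=[N-:7].CC(C)(C)[C:9]1=[CH:2]CCC1>>CC(C)(C)[C@:9]12CCC[C@H:2]1[CH2:5][N:3]=[N:7]2`. Here C5-C2 forms and N7-C9 forms. Its name is the tert-butyl-bearing carbon at nitrogen path, and it ends in `CC(C)(C)[C@]12CCC[C@H]1CN=N2`.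

In the pairing with N7 on C2, the drawing is `[CH2:5]=[N+:3]=[N-:7].CC(C)(C)[C:9]1=[CH:2]CCC1>>CC(C)(C)[C@:9]12CCC[C@H:2]1[N:7]=[N:3][CH2:5]2`. Here C5-C9 forms and N7-C2 forms. Its name is the tert-butyl-bearing carbon at carbon path, and it ends in `CC(C)(C)[C@]12CCC[C@H]1N=NC2`.

I count what the two have in common. Two bonds form on each path, and no atom leaves. On each path a new five-membered ring closes, holding C5, N3, N7, C9 and C2, fused to the old ring at C9 and C2. On each path the bond between C9 and C2 drops to a single bond, and C5-N3 drops to a single bond. N3 and N7 stay joined in both products, by a double bond. C9 keeps its tert-butyl group and C2 keeps its hydrogen. The one difference is the connection: which ring carbon takes the nitrogen end, and which takes the methylene end.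

I fix my terms now: the charges are IAO charges and the bond orders are of Wiberg's kind, in the IAO basis, at B3LYP-D3(BJ)/def2-SVP.

Three things are open. How far has each new bond come at its transition state? How high is each barrier? Where do the two transition states differ?

I take the pairing with N7 on C9. At its transition state the reacting atoms form a ring of five atoms. C5-C2 has covered 34% of the way to its product bond order at the transition state of the tert-butyl-bearing carbon at nitrogen path. In the same structure, N7-C9 has covered 27% of the way to its product bond order.

I turn to the pairing with N7 on C2. Here too the reacting atoms form a ring of five atoms at the transition state. C5-C9 has covered 34% of the way to its product bond order at the transition state of the tert-butyl-bearing carbon at carbon path. In the same structure, N7-C2 has covered 31% of the way to its product bond order. Do these two new bonds stand apart at the saddle point? At the transition state of the tert-butyl-bearing carbon at carbon path, C5-C9 and N7-C2 are about equally far along. And where do the saddle points lie along their paths? The transition state is early in both paths.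

Now the heights. I state the convention once: unless something else is named, barriers are counted from the separated molecules and given in electronic energy, in the gas phase, at ωB97M-V/def2-TZVP//B3LYP-D3(BJ)/def2-SVP. I put the two saddle points side by side, and from the tert-butyl-bearing carbon at nitrogen path to the tert-butyl-bearing carbon at carbon path the barrier in electronic energy above the separated molecules at ωB97M-V/def2-TZVP//B3LYP-D3(BJ)/def2-SVP in the gas phase goes up by 1.5 kcal/mol, from 17.6 kcal/mol to 19.1 kcal/mol. On the fork itself, the tert-butyl-bearing carbon at nitrogen path is favoured over the tert-butyl-bearing carbon at carbon path, of the paths computed.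

What sets the two saddle points apart? I go atom by atom. C5 takes part in a new bond on each path. What charge does it carry? The charge on C5 at the transition state of the tert-butyl-bearing carbon at nitrogen path, -0.29 e, and that at the transition state of the tert-butyl-bearing carbon at carbon path, -0.30 e, are about the same.

Next come the other reacting atoms. At the saddle point with N7 on C9 I find a charge of -0.12 e on N7 at the transition state of the tert-butyl-bearing carbon at nitrogen path, a charge of -0.16 e on C2 and a charge of -0.02 e on C9. At the saddle point with N7 on C2 I find a charge of -0.10 e on N7 at the transition state of the tert-butyl-bearing carbon at carbon path, a charge of -0.17 e on C2 and a charge of -0.01 e on C9.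

What about the two products? In the calculation, the reaction energy in electronic energy between the separate, relaxed molecules of the two sides at ωB97M-V/def2-TZVP//B3LYP-D3(BJ)/def2-SVP in the gas phase on the tert-butyl-bearing carbon at nitrogen path, -41.6 kcal/mol, is lower than that on the tert-butyl-bearing carbon at carbon path, -38.5 kcal/mol.

The same two saddle points come with a second pair of barriers: in the calculation, the barrier in electronic energy above the separated molecules at B3LYP-D3(BJ)/def2-SVP in the gas phase on the tert-butyl-bearing carbon at nitrogen path, 13.4 kcal/mol, is lower than that on the tert-butyl-bearing carbon at carbon path, 15.4 kcal/mol.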